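The forecaster's first thought on seeing the structures: an oxygen anion, and a ring carbon that bears chlorine. Let me write the step down: `CSc1sc(cc1-c1scc(-c2cncc[c:1]2[Cl:8])n1)/C(=N\[H])N.c1[c:5]([O-:9])ccc(F)c1>>c1cncc([c:1]1[O:9][c:5]1ccc(F)cc1)-c1nc(-c2c(sc(/C(=N\[H])N)c2)SC)sc1.[Cl-:8]`. The drawing shows an attack of an anionic nucleophile on a halogen-bearing aromatic carbon.

I read the parts. O9 carries the formal negative charge. C5 bears O9 on a benzene ring, and the fluorine stands para to it. C1 lies in a six-membered ring with one nitrogen. That ring is joined to a five-membered ring with nitrogen and sulfur, and this one to a second five-membered ring with sulfur. The last ring carries a methylthio group and an amidine group. Two bonds change as drawn. C1-O9 forms. C1-Cl8 breaks. In the product O9 bridges C1 and C5, and Cl8 leaves as chloride.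

Now the forecaster's reasoning, one step at a time. The forecaster reasoned that the ring nitrogen para to C1 would take up the negative charge. It judged C1 a well-activated site for that reason. The forecaster thought that chloride was a good leaving group and that phenoxide was a stabilised, fairly weak nucleophile. From that weakness it inferred a transition state fairly late in the approach of oxygen. The forecaster expected a C1-O9 bond clearly longer than the final ether bond but well developed. The forecaster expected C1-Cl8 to be stretched beyond its normal length because expulsion of chloride should be under way but incomplete.

Next the forecaster thought about the barrier. The forecaster reasoned that the gas phase should lower the intrinsic barrier. It also thought that the attraction between the two partners would be partly given up at the saddle point. Attack on the ring should carry a cost too. It assumed a small free energy correction because the step would involve the paired partners alone. The forecaster concluded with a single figure for the barrier.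

Now the calculation. Both geometries and energies rest on a neural network potential named OrbMol v2. One convention comes here: gas-phase free energy (Grimme's treatment of low modes, at 298 K and 1 atm) is meant, counted from the complex of both partners.

I begin with the two sides of the drawn step, which show a reaction energy that comes to -21.4 kcal/mol from start to end of the path, with the products together as one complex. Now the height. This step has a barrier that comes to 16.1 kcal/mol. The blind guess of 17.0 kcal/mol for the barrier lies 0.9 kcal/mol over the calculated value. Only one starting conformer and arrangement of the partners was followed.

The bonds need one more convention: GFN2-xTB gave charges and Wiberg bond orders. At the transition state I read a bond order of 0.44 for C1-O9 at the saddle, a bond order of 0.89 for C1-Cl8 and a bond order of 1.22 for C5-O9.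

I take the breaking bond next. The reactant has C1-Cl8 of length 1.73 Å at the path's start. The transition state has C1-Cl8 at 1.80 Å at the saddle. The forecast of 2.05 Å for C1-Cl8 is 0.25 Å longer than the calculated value.

Now the forming bond. The product has C1-O9 measuring 1.36 Å at the product end. The transition state has C1-O9 at 1.86 Å at the saddle point. The forecast of 1.85 Å for C1-O9 is 0.01 Å shorter than the calculated value. The potential mimics ωB97M-V with def2-TZVPD. The energy of the saddle point was lowered by three tenths of a kcal/mol, to agree with DFT on like steps.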